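Trust nothing that cannot be read off the structure, and start there: at the reactant end of the path the molecule is `C[C:8]1(C)[CH:1]=[C:9](c2cccc(Cl)c2)[CH:3]=[CH:7][S:5]1`, with its ring closed. Six atoms make up that ring, going round: S5, C8, C1, C9, C3 and C7. C8 is the saturated ring carbon and carries two methyl groups. C9 carries the chlorophenyl group. C1 and C9 are joined by a double bond, and so are C3 and C7, while S5 is joined to C7 and to C8 by single bonds.

The change as drawn is `C[C:8]1(C)[CH:1]=[C:9](c2cccc(Cl)c2)[CH:3]=[CH:7][S:5]1>>C[C:8](C)=[CH:1]/[C:9](c1cccc(Cl)c1)=[CH:3]\[CH:7]=[S:5]`. As drawn, from left to right, this step is a six-electron ring opening of a 2H-thiopyran, in which the bond from sulfur to the saturated ring carbon breaks, to an open-chain thiocarbonyl compound with a cis middle double bond.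

Check the drawing bond by bond. S5-C8 breaks. C8-C1 rises to a double bond. C1-C9 drops to a single bond. C9-C3 rises to a double bond. C3-C7 drops to a single bond. S5-C7 rises to a double bond. In the open chain, C8 with its two methyl groups stands at one end and S5 at the other. A drawing carries neither energies nor distances, and a sceptic takes neither on trust, so the calculation has to supply them.

Unless something else is named, an energy here is an electronic energy at B3LYP-D3(BJ)/def2-SVP in the gas phase, and a barrier is counted from the minimum at the reactant end of the path. Bond orders are Wiberg bond orders in the IAO basis.

Take S5-C8, the one bond drawn as breaking. What length, bond order and energy belong to it near the start of the stretch? Once 2% of the stretch of the path in which the bonds change lies behind, the electronic energy at B3LYP-D3(BJ)/def2-SVP in the gas phase has come to 5.0 kcal/mol above the minimum at the reactant end of the path; S5-C8 measures 2.00 Å (bond order 0.89).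

Stay with that same bond. Where along the stretch is S5-C8 half changed? S5-C8 is half changed at 49% of the stretch of the path in which the bonds change.

Where does the transition state lie? The transition state comes at 65% of that stretch.

And how much of S5-C8 is left there? Once 65% of the stretch of the path in which the bonds change lies behind, the electronic energy at B3LYP-D3(BJ)/def2-SVP in the gas phase has come to 21.4 kcal/mol above the minimum at the reactant end of the path; S5-C8 measures 2.62 Å (bond order 0.28).

How high is the barrier, then? The path has a barrier above the minimum at the reactant end of the path, in electronic energy at B3LYP-D3(BJ)/def2-SVP in the gas phase that comes to 21.4 kcal/mol. Beside it stands a barrier above the minimum at the reactant end of the path, in electronic energy at ωB97M-V/def2-TZVP//B3LYP-D3(BJ)/def2-SVP in the gas phase that comes to 29.9 kcal/mol.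

How far has the bond change come at the transition state? Judged by how far the bond change has come at the transition state, 73% (under 40% early, over 60% late), the transition state is late; the per cent of the stretch says where it lies on the way, which is another measure.

Along the path the bonds change in one stage.

At 65% of the stretch of the path in which the bonds change the path is not yet at its end: the energy there lies 4.6 kcal/mol above the minimum at the product end of the path. The step has a reaction energy between the minima at the two ends of the path, in electronic energy at B3LYP-D3(BJ)/def2-SVP in the gas phase that comes to 16.8 kcal/mol.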